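`[H]/N=[C:4](/[N:1](C)[C:6](=C)N)[N:7](C)N`

A ring of four reacting atoms, C4, N1, C6 and N7, stands at the saddle point of this step: `[H]/N=[C:4](/[N:1](C)[C:6](=C)N)[N:7](C)N>>C[N:1]=[C:4]=N.C=[C:6](N)[N:7](C)N`. The steps classed with this one are steps that start from one molecule, taken from a public data set and computed anew; they share one pattern of bonds with it: a carbon-nitrogen bond forms, two carbon-nitrogen bonds break and a carbon-nitrogen single bond becomes a double bond. For the class it counts which bonds change and which of them share an atom, nothing else in the molecule; no member has more than 10 non-hydrogen atoms.

What is the starting molecule? One carbon, C4, bears three nitrogens: an imino nitrogen with one hydrogen by a double bond, and N1 and N7 by single bonds. The drawing shows no formal charge on any atom.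

What do N1 and N7 carry? N1 bears a methyl group and C6, and with C4 it has three carbon neighbours. N7 bears a methyl group and an amino group, and the bond to that amino group is a nitrogen-nitrogen bond.

And C6? It holds a methylene end by a double bond and an amino group by a single bond, beside its bond to N1.

Which bonds change? N7-C6 forms. N1-C6 breaks, and N7-C4 breaks. N1-C4 rises to a double bond.

What stands at the end? Two molecules. One is `C[N:1]=[C:4]=N`, a carbodiimide, where C4 has two double bonds, to N1 and to the imino nitrogen, and N1 has two neighbours, C4 and its methyl carbon. The other is `C=[C:6](N)[N:7](C)N`, whose new bond joins C6 to N7: C6 bears N7 where it bore N1, and N7 bears C6 where it bore C4.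

Both barriers count from the minimum at the reactant end of the path, at B3LYP-D3(BJ)/def2-SVP in the gas phase, with geometries and harmonic frequencies of that level; in this class one molecule passes through the saddle point. To the electronic barrier is added the change in zero-point energy, the energy that a molecule's vibrations keep even at absolute zero. In electronic energy the barrier is 64.8 kcal/mol, with zero-point energy 61.7 kcal/mol: this step's correction comes to -3.1 kcal/mol. The class is counted over 156 steps: their median correction is -2.5 kcal/mol, and four in five of them fall between -3.6 kcal/mol and -1.6 kcal/mol; the step told here lies inside that range. On a further step of the class take 2.5 kcal/mol off the electronic barrier and keep a margin of 1.1 kcal/mol: that held in at least four of five counted steps. On this step the rule predicts 62.3 kcal/mol, the calculation finds 61.7 kcal/mol, 0.6 kcal/mol away, inside the margin.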